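Look at the two molecules as drawn before you think of any energy. The diene `[cH:6]1[cH:2][cH:5]o[cH:7]1` is a ring of five atoms in which C5 and C7 each sit next to the ring oxygen, with C2 and C6 between them. Its partner `O=C/[CH:1]=[CH:3]/C(F)(F)F` has an alkene, C1 and C3. C1 bears the aldehyde group and C3 bears the trifluoromethyl group.

What must happen? C5-C1 forms and C7-C3 forms, which gives the bicyclic adduct `O=C[C@@H:1]1[C@@H:3](C(F)(F)F)[C@@H:7]2[CH:6]=[CH:2][C@H:5]1O2` with the oxygen as its bridge. In the drawn structures C2-C6 rises to a double bond and C1-C3 drops to a single bond. The path treated is the endo one, with the aldehyde carbonyl group s-cis to the C1-C3 double bond, and the reacting atoms form a ring of six at the saddle point.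

How high would you put the barrier from the structures alone? The forecaster reasoned that the aldehyde and the trifluoromethyl group both make the alkene a willing partner. It reasoned that the five-membered ring must give up its special cyclic stabilization. The barrier should then sit below that of a plain alkene without vanishing. The forecaster thought that two new sigma bonds paid for by two pi bonds would leave the adduct below the starting molecules, and that the lost stabilization would take away part of that.

Now you need a convention: energies are given in electronic energy at ωB97M-V/def2-TZVP//B3LYP-D3(BJ)/def2-SVP in the gas phase, unless something else is named, and a barrier is counted from the separated molecules. The saddle point has a barrier in electronic energy above the separated molecules at ωB97M-V/def2-TZVP//B3LYP-D3(BJ)/def2-SVP in the gas phase that comes to 14.9 kcal/mol. On that height, the blind forecast of 15.0 kcal/mol for the barrier in electronic energy above the separated molecules at ωB97M-V/def2-TZVP//B3LYP-D3(BJ)/def2-SVP in the gas phase lies 0.1 kcal/mol over the calculated value and counts as a hit. The blind forecast of -14.0 kcal/mol for the reaction energy in electronic energy between the separate, relaxed molecules of the two sides at ωB97M-V/def2-TZVP//B3LYP-D3(BJ)/def2-SVP in the gas phase lies 1.5 kcal/mol over the calculated value and counts as a hit.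

Which other numbers belong to this same saddle point? Zero-point energy is the vibrational energy that a molecule keeps even in its lowest state. With it included you get a barrier in electronic energy with zero-point energy above the separated molecules at ωB97M-V/def2-TZVP//B3LYP-D3(BJ)/def2-SVP in the gas phase that comes to 16.3 kcal/mol. Next comes a barrier in enthalpy above the separated molecules at ωB97M-V/def2-TZVP//B3LYP-D3(BJ)/def2-SVP in the gas phase that comes to 15.6 kcal/mol. The following kind gives a barrier in free energy (harmonic, 1 atm) above the separated molecules at ωB97M-V/def2-TZVP//B3LYP-D3(BJ)/def2-SVP in the gas phase that comes to 29.5 kcal/mol. Treat the low modes differently and you find a barrier in free energy (low modes after Grimme, 1 atm) above the separated molecules at ωB97M-V/def2-TZVP//B3LYP-D3(BJ)/def2-SVP in the gas phase that comes to 29.8 kcal/mol. Change the standard state as well and the calculation has a barrier in free energy (low modes after Grimme, 1 M) above the separated molecules at ωB97M-V/def2-TZVP//B3LYP-D3(BJ)/def2-SVP in the gas phase that comes to 28.0 kcal/mol.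

What do other levels make of it? Keeping the structures of the saddle point and of the minima on both sides as B3LYP-D3(BJ)/def2-SVP gave them, the barrier in electronic energy above the separated molecules in the gas phase is 10.0 kcal/mol at B3LYP-D3(BJ)/def2-SVP, 18.3 kcal/mol at B3LYP/6-31G(d), 9.2 kcal/mol at B3LYP-D3(BJ)/6-31G(d), 17.1 kcal/mol at ωB97X-D/def2-TZVP and 14.9 kcal/mol at ωB97M-V/def2-TZVP. For one of them, set against B3LYP-D3(BJ)/def2-SVP, B3LYP/6-31G(d)//B3LYP-D3(BJ)/def2-SVP raises the barrier, counted from the separated molecules, by 8.4 kcal/mol, both in electronic energy in the gas phase. For another, set against B3LYP-D3(BJ)/def2-SVP, ωB97X-D/def2-TZVP//B3LYP-D3(BJ)/def2-SVP raises the barrier, counted from the separated molecules, by 7.1 kcal/mol, both in electronic energy in the gas phase. And a solvent? Going from the gas phase to the SMD (solvation model based on density) continuum model of acetonitrile at B3LYP-D3(BJ)/def2-SVP, in electronic energy, moves the barrier, counted from the separated molecules, by 0.1 kcal/mol, which counts as about the same. Likewise, going from the gas phase to the SMD (solvation model based on density) continuum model of toluene at B3LYP-D3(BJ)/def2-SVP, in electronic energy, moves the barrier, counted from the separated molecules, by 0.2 kcal/mol, which counts as about the same.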